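Reading the drawing of `O=C(C(F)(F)F)/[CH:6]=[CH:3]\[CH2:4][O:2][CH:1]=[CH2:8]` atom by atom. C6 carries one hydrogen and a ketone carbonyl, and the carbonyl carbon in turn carries a trifluoromethyl group. That ketone is the one substituent on the chain of reacting atoms; every other carbon of the chain holds hydrogen alone. C6 is doubly bonded to C3, which has one hydrogen, and the double bond is drawn with the ketone carbon and C4 on the same side. C4 is a methylene joined to the ether oxygen O2. On the other side of O2 sits a vinyl group: C1, with one hydrogen, doubly bonded to the terminal methylene C8. So the chain runs C8, C1, O2, C4, C3, C6, and both of its ends are carbon.

Now what happens at those atoms. The two ends of the chain meet: a new bond C8-C6 forms, and O2-C4 breaks in the same step. C1-O2 rises to a double bond and C4-C3 rises to a double bond, while C8-C1 drops to a single bond and C3-C6 drops to a single bond. At the transition state the reacting atoms form a boat-shaped ring of six atoms.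

The product is `O=C(C(F)(F)F)[C@H:6]([CH2:8][CH:1]=[O:2])[CH:3]=[CH2:4]`, an open chain again. C1 is now an aldehyde carbon with O2 as its carbonyl oxygen, and C8 is a methylene between that aldehyde carbon and C6. C3 and C4 make up a vinyl group on C6, with C4 as its terminal methylene. The ketone and its trifluoromethyl group stay on C6, and neither the ketone oxygen nor the fluorines take part in the bonds that change. C6 ends up holding four different groups: hydrogen, the ketone carbon, C8 and C3. It is drawn as a single stereocentre.

49 reactions that we have computed ourselves make up a card of this reaction's class: each, as drawn, a Claisen-type [3,3]-sigmatropic rearrangement of an allyl vinyl or allyl aryl ether, sulfide or amine, each with a path that joins its two ends; all of them are computed here along the path that passes through a boat-shaped saddle point, start from a 6-substituted allyl vinyl ether, and vary in the (Z) group on the end carbon of the allyl part. At ωB97M-V/def2-TZVP//B3LYP-D3(BJ)/def2-SVP in the gas phase, all energies are electronic; a barrier counts from the minimum at the reactant end of the path. On the card the middle eight tenths of the barriers run from 37.4 kcal/mol to 41.1 kcal/mol, around a median of 39.8 kcal/mol. The card's test on itself: each member is left out in turn and given the median of the others; the mean absolute error is 1.4 kcal/mol, and 82% of the estimates lie within two kcal/mol. Made without this reaction, the estimate is 39.6 kcal/mol. Its calculated barrier is 41.2 kcal/mol. Among the card's barriers this one lies at the upper edge of the span that holds eight of ten. At 1.6 kcal/mol too low, the estimate's miss is about as large as the card's mean error of 1.4 kcal/mol. At the saddle point, for C8-C6 the card's middle eight tenths run from 2.44 Å to 2.52 Å, the card's estimate is 2.49 Å, the calculated length 2.50 Å; for O2-C4 the card's middle eight tenths run from 1.97 Å to 2.10 Å, the card's estimate is 2.03 Å, the calculated length 2.03 Å. By how far its bonds have changed, this is a central transition state.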